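What a forecaster could see of this step was the pair of drawn structures, the list of bonds that change, and the question asked; what it could not see was any energy, any length or any bond order from the calculation. The reactant is `C[C:2](=[CH2:3])/[C:6](O)=[N:5]/N`. Its chain runs from the methylene carbon C3 through C2, which bears a methyl group, to C6, which bears a hydroxyl group, and on to N5, which bears an amino group. The product is `C[C:2]1=[C:6](O)[N:5](N)[CH2:3]1`, a ring of four atoms. Reading one drawing against the other, C3-N5 forms, C2-C3 drops to a single bond, C6-C2 rises to a double bond, and C6-N5 drops to a single bond. No bond is lost as drawn.

The forecaster reasoned that the step is a ring closure of a four-atom conjugated chain onto itself, and that the two ends would have to twist for the new bond to be made. It reasoned that the product gives up the conjugation of the open chain for a small ring, so the step should cost energy. The forecaster thought that neither the hydroxyl group nor the amino group would help the closure, and that the hydroxyl group should stabilise the open chain more than the ring. From this it expected a high barrier for a closure of this type. The forecaster argued that a step so costly in energy should have a transition state that looks like the product, and it guessed a late one. The new bond was expected to stand at the saddle point as a stretched single bond.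

The geometry comes before the energies. In the optimised saddle point the reacting atoms C3, C2, C6 and N5 form a ring of four atoms, and the motion across it carries a single imaginary frequency of 451i cm-1. The structure has C3-N5 measuring 2.02 Å at the transition state, against C3-N5 measuring 1.51 Å at the product end of the path. On this distance, the blind forecast of 2.05 Å for C3-N5 at the transition state was 0.03 Å too long, which counts as a hit.

How the electrons are distributed over the four bonds is the next question, and it needs a convention: bond orders are Wiberg bond orders in the IAO basis and charges are IAO charges. The calculation finds a C3-N5 bond order of 0.55 at the transition state, and beside it a C2-C3 bond order of 1.26. The other two bonds of the chain show a C6-C2 bond order of 1.45 and a C6-N5 bond order of 1.27. The two atoms that become joined can also be followed by charge. The carbon end appears as C3 with a charge of -0.29 e at the reactant end of the path and as C3 with a charge of -0.19 e at the transition state. The nitrogen end appears as N5 with a charge of -0.22 e at the reactant end of the path and as N5 with a charge of -0.18 e at the transition state. As for the course of the changes, along the path the bonds change in one stage. Expressed as progress, C3-N5 has made 55% of its change in bond order at the transition state. Where the saddle point lies on the path is then settled: the blind forecast that the transition state would be late does not hold: the transition state is central.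

The energies remain, and they too need their convention stated once: barriers are counted from the minimum at the reactant end of the path; unless something else is named they are given in electronic energy, in the gas phase, at B3LYP-D3(BJ)/def2-SVP. Across the whole step the computed profile has a 26.7 kcal/mol reaction energy in electronic energy between the minima at the two ends of the path at B3LYP-D3(BJ)/def2-SVP in the gas phase. The barrier was evaluated with three functionals. One of them returns a barrier of 48.5 kcal/mol in electronic energy above the minimum at the reactant end of the path at M06-2X/def2-TZVP//B3LYP-D3(BJ)/def2-SVP in the gas phase. Another returns a barrier of 47.3 kcal/mol in electronic energy above the minimum at the reactant end of the path at ωB97M-V/def2-TZVP//B3LYP-D3(BJ)/def2-SVP in the gas phase. The remaining one yields a barrier of 45.4 kcal/mol in electronic energy above the minimum at the reactant end of the path at B3LYP-D3(BJ)/def2-SVP in the gas phase. The blind forecast of 45.0 kcal/mol for the barrier in electronic energy above the minimum at the reactant end of the path at B3LYP-D3(BJ)/def2-SVP in the gas phase was 0.4 kcal/mol too low, which counts as a hit.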